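A: Take the step as drawn: `CCC[C:3]1=[CH:2][C@@:8](C)([C:7](=O)OC)[CH:5]=[CH:6]1>>CCC[C:3]1=[CH:6][CH:5]=[C:8](C)[C@@H:2]1[C:7](=O)OC`. On the left, C8 is a ring carbon with four carbon neighbours: a methyl group, C7, which is the carbonyl carbon of the methyl ester group, and the ring atoms C2 and C5.

B: What sits next to C8?

A: C2 bears one hydrogen and is double-bonded to C3, which carries the propyl group. C5 bears one hydrogen and is double-bonded to C6. The drawn ring has five atoms.

B: And on the right?

A: The ester group stands on C2, which keeps its hydrogen, and the methyl group is the one substituent left on C8. So C7-C2 forms and C7-C8 breaks.

B: What happens to the ring bonds?

A: On the right, C3 is double-bonded to C6, and C5 is double-bonded to C8. As drawn, C8-C5 rises to a double bond, C3-C6 rises to a double bond, C2-C3 drops to a single bond and C6-C5 drops to a single bond.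

A: The step drawn here, read from left to right, is a [1,5]-sigmatropic shift of an acyl group around a cyclopentadiene ring.

B: Terms, please, before any height or bond order.

A: Unless something else is named, an energy here is an electronic energy at B3LYP-D3(BJ)/def2-SVP in the gas phase, and a barrier is counted from the minimum at the reactant end of the path. Bond orders are Wiberg bond orders in the IAO basis and charges are IAO charges.

B: Where do the atoms around C7 stand near the reactant end of the path?

A: At 3% of the stretch of the path in which the bonds change the electronic energy at B3LYP-D3(BJ)/def2-SVP in the gas phase is 7.2 kcal/mol above the minimum at the reactant end of the path, with C7-C2 at 2.24 Å (bond order 0.06), C7-C8 at 1.56 Å (0.87).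

B: Where does the transition state lie?

A: The transition state comes at 50% of the stretch of the path in which the bonds change.

B: How high is the barrier there?

A: The climb comes out as a barrier of 26.3 kcal/mol in electronic energy above the minimum at the reactant end of the path at B3LYP-D3(BJ)/def2-SVP in the gas phase. Beside it stands a barrier of 29.7 kcal/mol in electronic energy above the minimum at the reactant end of the path at ωB97M-V/def2-TZVP//B3LYP-D3(BJ)/def2-SVP in the gas phase.

B: What lengths do C7-C2 and C7-C8 have at that saddle point?

A: At 50% of the stretch of the path in which the bonds change the electronic energy at B3LYP-D3(BJ)/def2-SVP in the gas phase is 26.3 kcal/mol above the minimum at the reactant end of the path, with C7-C2 at 1.84 Å (bond order 0.46), C7-C8 at 1.85 Å (0.46).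

B: Which of the two has come further there?

A: C7-C8 and C7-C2 are about equally far along at the transition state.

B: Do C7-C8 and C7-C2 change together or one after the other?

A: Along the path C7-C8 and C7-C2 change together. Along the path the bonds change in one stage. In numbers, C7-C8 reaches half of its change at 50% of the stretch of the path in which the bonds change, and C7-C2 reaches half of its change at 51% of that stretch.

B: How far have the two bonds at C7 come at the transition state?

A: The two forming and breaking bonds have made 49% of their change in bond order at the transition state, on average: by that measure (under 40% early, over 60% late) it is central; where it lies on the way, in per cent of the stretch, is another measure.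

B: And what do C7, C2 and C8 look like on the far side?

A: At 98% of the stretch of the path in which the bonds change the electronic energy at B3LYP-D3(BJ)/def2-SVP in the gas phase is 3.9 kcal/mol above the minimum at the reactant end of the path, with C7-C2 at 1.55 Å (bond order 0.89), C7-C8 at 2.26 Å (0.06). The point at 98% of that stretch is not the path's end: its energy stands 9.4 kcal/mol above the minimum at the product end of the path. The calculation finds a reaction energy in electronic energy between the minima at the two ends of the path at B3LYP-D3(BJ)/def2-SVP in the gas phase that comes to -5.5 kcal/mol.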